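Which bonds change in this acylsilane, and what barrier does the step carry?

Start with the drawing: `COC(=O)c1ccc([C:7](=[O:4])[SiH3:5])cc1>>COC(=O)c1ccc([C:7][O:4][SiH3:5])cc1`. As drawn, from left to right, this step is a 1,2-shift of silicon from carbon to oxygen in an acylsilane.

On the left, C7 is a carbonyl carbon with three neighbours: O4 through a double bond, Si5 through a single bond, and a carbon of the benzene ring. Si5 is a silicon bearing three hydrogens, and C7 is its one heavy neighbour. The ring has two substituents, para to each other: the acyl group that holds C7, and a methyl ester group. O4 is a terminal oxygen with C7 as its one partner.

On the right, O4 stands between C7 and Si5 as the oxygen of a silyl ether link, with two single bonds. C7 now has two neighbours, O4 and the ring carbon, and it carries no hydrogen and no formal charge: as drawn, it is a carbene carbon. Between the labelled atoms, Si5-O4 forms, Si5-C7 breaks, and C7-O4 drops to a single bond.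

As its zero a barrier has the reactant at its lowest located minimum; all barriers rest on electronic energies from B3LYP-D3(BJ)/def2-SVP; no structure was relaxed in a solvent model: each such model acts on the gas-phase geometries as they are. For this step the calculation gives a barrier of 35.6 kcal/mol in the gas phase and of 36.1 kcal/mol in a conductor-like polarizable continuum model of toluene: the change of medium shifts the barrier by +0.5 kcal/mol. Taking the 105 counted steps of the class together, the shifts centre on a median of +0.5 kcal/mol, with eight of ten inside +0.1 kcal/mol to +0.9 kcal/mol; this step, itself counted, lies within that span. When a further step of the class is taken up, add 0.5 kcal/mol to its barrier in the gas phase to estimate the one in the conductor-like model of toluene; that estimate has a margin of 0.4 kcal/mol, the span's greatest distance from the median; such a margin leaves the continuum model's own error aside; at 0.4 kcal/mol the margin is over half of the median's 0.5 kcal/mol: the rule says which way the barrier shifts rather than how far. Put to this step, the rule gives 35.6 kcal/mol plus 0.5 kcal/mol, or 36.1 kcal/mol: to the tenth the barrier computed in the conductor-like model of toluene; the barrier in the gas phase, left as it is, lies 0.5 kcal/mol from the value computed in the conductor-like model of toluene.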